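Question: how does `[H]/N=[CH:9]\[C@@H:4](C)[CH2:5][O:8]O` fragment into `C=CC` and `[H]/N=C\OO`, what does the transition state look like, and how high is the barrier?

The forecaster thought at once of a four-centre fragmentation. The drawn structures show what has to happen. C4-C9 breaks and C5-O8 breaks. C9-O8 forms, so that the imine carbon ends up on the peroxy oxygen. C4-C5 rises to a double bond and becomes the alkene of propene. The reacting atoms C9, C4, C5 and O8 close a ring of four atoms at the transition state.

The forecaster reasoned that a rearrangement across so small a ring would lack orbital support for a smooth passage. It expected a barrier above those of retro-ene steps. The forecaster argued that the groups at hand should soften this. The link from C5 to the peroxide oxygen was mistakenly thought to be intrinsically weak (the weak bond of a hydroperoxide is the oxygen-oxygen bond), and so its stretching was expected to cost little. The imine carbon should, in the forecaster's view, be electrophilic enough for O8 to start bonding while the carbon-carbon bond loosens. The methyl group on C4 was expected to stabilise the growing alkene character. The forecaster assumed that the nitrogen lone pair and the imine pi system could spread out charge that builds up at C9. From all this the forecaster concluded that the barrier should lie somewhat under that of an unassisted four-centre shift. With one breaking bond thought to be weak and the other expected to be stabilised while it breaks, the forecaster pictured both as stretched by like amounts, with the new carbon-oxygen bond expected to be only partly made. The saddle point should then stand midway between the two ends of the path.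

Now the calculation, geometry before energy. In the reactant minimum the optimised structure has C4-C9 at 1.52 Å at the reactant end of the path and C5-O8 at 1.41 Å. At the saddle point the carbon-carbon bond is found as C4-C9 at 1.89 Å at the transition state. On this distance, the forecast of 2.05 Å for C4-C9 came out 0.16 Å too long. The breaking carbon-oxygen bond appears there as C5-O8 at 1.98 Å. The forecast of 2.00 Å for C5-O8 came out 0.02 Å too long, which counts as a hit. The new bond stands as C9-O8 at 1.74 Å, against C9-O8 at 1.37 Å at the product end of the path. The stationary point carries a single imaginary frequency of 764i cm-1, and within that mode C4-C9 makes up 40% of the stretching of the three forming and breaking bonds in the imaginary mode.

How far have the bonds come? A word on terms: by bond order is meant the Wiberg bond order in the IAO basis, by charge the IAO charge, at B3LYP-D3(BJ)/def2-SVP. By this count C9-O8 has covered 51% of the way to its product bond order at the transition state, C4-C9 has covered 47% of the way to its product bond order, and C5-O8 has covered 63% of the way to its product bond order. At the transition state, C5-O8 is further along than C4-C9, and at the transition state, C9-O8 and C4-C9 are about equally far along. The alkene bond in the making shows up as C4-C5 with a bond order of 1.33 at the transition state. On average the three forming and breaking bonds stand at 54% of their change in bond order. As for where the saddle point lies, the blind forecast that the transition state would be central holds: the saddle point is central. The path runs in one stage.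

The energies remain, and their convention comes with them: barriers are counted from the minimum at the reactant end of the path; unless something else is named they are given in electronic energy, in the gas phase, at ωB97M-V/def2-TZVP//B3LYP-D3(BJ)/def2-SVP. The fragmentation has a reaction energy in electronic energy between the minima at the two ends of the path at ωB97M-V/def2-TZVP//B3LYP-D3(BJ)/def2-SVP in the gas phase that comes to 11.9 kcal/mol. The climb to the four-membered ring comes out as a 76.3 kcal/mol barrier in electronic energy above the minimum at the reactant end of the path at ωB97M-V/def2-TZVP//B3LYP-D3(BJ)/def2-SVP in the gas phase. Against that number, the blind forecast of 48.0 kcal/mol for the barrier in electronic energy above the minimum at the reactant end of the path at ωB97M-V/def2-TZVP//B3LYP-D3(BJ)/def2-SVP in the gas phase came out 28.3 kcal/mol too low.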